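`COC(=O)C[C:9]#[N+:7][S-:5].C1CC1[CH:4]=[CH2:8]`

Notes to self on this step. C9, the carbon end of the dipole, carries a methylene that leads on to a methyl ester. N7 sits in the middle, and S5 is the terminal atom with the formal negative charge. On the alkene, C4 bears a cyclopropyl ring and C8 is a plain methylene end. The reaction as drawn: `COC(=O)C[C:9]#[N+:7][S-:5].C1CC1[CH:4]=[CH2:8]>>COC(=O)C[C:9]1=[N:7][S:5][C@H:4](C2CC2)[CH2:8]1`. The step drawn here, read from left to right, is a 1,3-dipolar cycloaddition of a nitrile sulfide to an alkene. Two bonds form, C9-C8 and S5-C4, while C9-N7 drops from a triple to a double bond and C8-C4 drops to a single bond. The product `COC(=O)CC1=NS[C@H](C2CC2)C1` holds a five-membered ring.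

The forecaster judged the ester-bearing methylene on C9 an ordinary alkyl substituent. It reasoned that the cyclopropyl group would make the alkene slightly richer in electrons. The forecaster thought the dipole was high in energy and weakly bound, with a small frontier gap to the alkene. The forecaster concluded that this gap should set the barrier. It reasoned that two pi bonds would be traded for two new single bonds. The forecaster expected the weak nitrogen-sulfur multiple bonding to relax into an ordinary single bond. The step should therefore run steeply downhill.

Now the numbers. What follows is electronic energy at ωB97M-V/def2-TZVP on geometries from B3LYP-D3(BJ)/def2-SVP in the gas phase wherever nothing else is named, with each barrier counted from the separated molecules. The calculation gives a 6.7 kcal/mol barrier in electronic energy above the separated molecules at ωB97M-V/def2-TZVP//B3LYP-D3(BJ)/def2-SVP in the gas phase. The blind forecast of 10.0 kcal/mol for the barrier in electronic energy above the separated molecules at ωB97M-V/def2-TZVP//B3LYP-D3(BJ)/def2-SVP in the gas phase was 3.3 kcal/mol too high.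

Next in line is a 7.8 kcal/mol barrier in electronic energy with zero-point energy above the separated molecules at ωB97M-V/def2-TZVP//B3LYP-D3(BJ)/def2-SVP in the gas phase. The enthalpy of activation is the heat content of the transition state minus that of the starting molecules, with zero-point and thermal terms included. Here that comes out as a 7.3 kcal/mol barrier in enthalpy above the separated molecules at ωB97M-V/def2-TZVP//B3LYP-D3(BJ)/def2-SVP in the gas phase. Moving on to free energy, the climb is a 21.0 kcal/mol barrier in free energy (harmonic, 1 atm) above the separated molecules at ωB97M-V/def2-TZVP//B3LYP-D3(BJ)/def2-SVP in the gas phase. The Grimme treatment of low modes gives a 21.6 kcal/mol barrier in free energy (low modes after Grimme, 1 atm) above the separated molecules at ωB97M-V/def2-TZVP//B3LYP-D3(BJ)/def2-SVP in the gas phase. Changing the standard state gives a 19.1 kcal/mol barrier in free energy (harmonic, 1 M) above the separated molecules at ωB97M-V/def2-TZVP//B3LYP-D3(BJ)/def2-SVP in the gas phase. The same change with the Grimme treatment gives a 19.7 kcal/mol barrier in free energy (low modes after Grimme, 1 M) above the separated molecules at ωB97M-V/def2-TZVP//B3LYP-D3(BJ)/def2-SVP in the gas phase.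

Now the zero of the count. The two partners also form a complex at the reactant end of the path, and from that minimum the calculation has a 13.6 kcal/mol barrier in electronic energy above the complex of the two partners at ωB97M-V/def2-TZVP//B3LYP-D3(BJ)/def2-SVP in the gas phase. The same start yields a 14.4 kcal/mol barrier in free energy (low modes after Grimme, 1 atm) above the complex of the two partners at ωB97M-V/def2-TZVP//B3LYP-D3(BJ)/def2-SVP in the gas phase. Counted from the complex of the two partners the barrier in electronic energy at B3LYP-D3(BJ)/def2-SVP in the gas phase is 9.2 kcal/mol higher than counted from the separated molecules. Keep basis-set superposition in mind: with a double-zeta basis, partners that sit close use each other's basis functions, so the complex and the saddle point both come out a few kcal/mol too low relative to the separated molecules.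

Last, where the step leads. The path ends with a reaction energy in electronic energy between the minima at the two ends of the path at ωB97M-V/def2-TZVP//B3LYP-D3(BJ)/def2-SVP in the gas phase that comes to -47.5 kcal/mol. The calculation also records a reaction energy in electronic energy between the minima at the two ends of the path at B3LYP-D3(BJ)/def2-SVP in the gas phase that comes to -39.0 kcal/mol. Then comes a reaction energy in electronic energy between the separate, relaxed molecules of the two sides at ωB97M-V/def2-TZVP//B3LYP-D3(BJ)/def2-SVP in the gas phase that comes to -56.7 kcal/mol. The blind forecast of -42.0 kcal/mol for the reaction energy in electronic energy between the separate, relaxed molecules of the two sides at ωB97M-V/def2-TZVP//B3LYP-D3(BJ)/def2-SVP in the gas phase was 14.7 kcal/mol too high.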